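`CC(C)[C:3]1=[CH:1][CH:6]=[CH:4][C@H:5]1[B:7](C)C`

The bonds I look at are B7-C5 and B7-C4, in `CC(C)[C:3]1=[CH:1][CH:6]=[CH:4][C@H:5]1[B:7](C)C>>CC(C)[C:3]1=[CH:5][C@H:4]([B:7](C)C)[CH:6]=[CH:1]1`. B7-C5 breaks. B7-C4 forms. The boron carries two methyl groups and moves between two neighbouring ring carbons, C5 and C4. The ring has five carbon atoms. C3 carries the isopropyl group. The ring double bonds have to change places as well. C5-C3 rises to a double bond. C6-C1 rises to a double bond. C4-C6 drops to a single bond. C1-C3 drops to a single bond.

The step drawn here, read from left to right, is a [1,5]-sigmatropic shift of a boryl group around a cyclopentadiene ring.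

Now I ask how high this step is. What do I mean by its barrier? Which kind of energy do I quote? Which level do I quote? How far apart do the answers lie?

I fix my reference now. The level is ωB97M-V/def2-TZVP//B3LYP-D3(BJ)/def2-SVP in the gas phase and the energies are given in electronic energy, unless something else is named; a barrier is counted from the reactant at its lowest located minimum. For this saddle point the calculation gives a barrier of 3.1 kcal/mol in electronic energy above the reactant at its lowest located minimum at ωB97M-V/def2-TZVP//B3LYP-D3(BJ)/def2-SVP in the gas phase. That is my starting number. I go through the kinds of energy one at a time.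

With zero-point energy included, I have a barrier of 2.8 kcal/mol in electronic energy with zero-point energy above the reactant at its lowest located minimum at ωB97M-V/def2-TZVP//B3LYP-D3(BJ)/def2-SVP in the gas phase. Next I take enthalpy, and the computed value is a barrier of 2.4 kcal/mol in enthalpy above the reactant at its lowest located minimum at ωB97M-V/def2-TZVP//B3LYP-D3(BJ)/def2-SVP in the gas phase. Free energy comes out as a barrier of 3.3 kcal/mol in free energy (harmonic, 1 atm) above the reactant at its lowest located minimum at ωB97M-V/def2-TZVP//B3LYP-D3(BJ)/def2-SVP in the gas phase.

The treatment of low modes after Grimme places each vibration's entropy between that of a harmonic oscillator and that of a free rotor, the softer the vibration the closer to the rotor, and it keeps zero-point energy and enthalpy harmonic. With that treatment I read a barrier of 3.2 kcal/mol in free energy (low modes after Grimme, 1 atm) above the reactant at its lowest located minimum at ωB97M-V/def2-TZVP//B3LYP-D3(BJ)/def2-SVP in the gas phase.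

The standard state is my next switch. Changing it, I arrive at a barrier of 3.2 kcal/mol in free energy (low modes after Grimme, 1 M) above the reactant at its lowest located minimum at ωB97M-V/def2-TZVP//B3LYP-D3(BJ)/def2-SVP in the gas phase. In the harmonic treatment, the same change leaves me with a barrier of 3.3 kcal/mol in free energy (harmonic, 1 M) above the reactant at its lowest located minimum at ωB97M-V/def2-TZVP//B3LYP-D3(BJ)/def2-SVP in the gas phase.

Now the level of theory. Keeping the structures of the saddle point and of the minima on both sides as B3LYP-D3(BJ)/def2-SVP gave them, the barrier in electronic energy above the reactant at its lowest located minimum in the gas phase is 3.6 kcal/mol at B3LYP-D3(BJ)/def2-SVP, 3.7 kcal/mol at B3LYP-D3(BJ)/6-31G(d), 1.7 kcal/mol at M06-2X/6-31G(d), 0.8 kcal/mol at PBE0-D3(BJ)/def2-SVP and 3.1 kcal/mol at ωB97M-V/def2-TZVP. I set each one beside the level of the geometry, one at a time. Going from B3LYP-D3(BJ)/def2-SVP to B3LYP-D3(BJ)/6-31G(d)//B3LYP-D3(BJ)/def2-SVP, in electronic energy in the gas phase, moves the barrier, counted from the reactant at its lowest located minimum, by 0.1 kcal/mol, which counts as about the same. Then, going from B3LYP-D3(BJ)/def2-SVP to M06-2X/6-31G(d)//B3LYP-D3(BJ)/def2-SVP, in electronic energy in the gas phase, lowers the barrier, counted from the reactant at its lowest located minimum, by 1.9 kcal/mol. And going from B3LYP-D3(BJ)/def2-SVP to PBE0-D3(BJ)/def2-SVP//B3LYP-D3(BJ)/def2-SVP, in electronic energy in the gas phase, lowers the barrier, counted from the reactant at its lowest located minimum, by 2.8 kcal/mol.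

Where does the step lead? This shift has a reaction energy of 0.3 kcal/mol in electronic energy between the minima at the two ends of the path at B3LYP-D3(BJ)/def2-SVP in the gas phase. It also has a reaction energy of -0.1 kcal/mol in electronic energy between the minima at the two ends of the path at ωB97M-V/def2-TZVP//B3LYP-D3(BJ)/def2-SVP in the gas phase.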